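What barrier does this step have in two kinds of calculation, and what do I allow for on a next step of its kind: `C[CH:1](C)[CH2:9][N:6](C#N)[NH2:4]>>[H]/[N:4]=[N+:6](\C#N)[CH2-:9].C[CH2:1]C`?

Let us take it patiently, from the bonds: C1-H4 has to be made, and C1-C9 and N4-H4 have to be broken. The class of this step gathers steps that start from one molecule, drawn from a public data set and recomputed alike, in each of which, as here, a carbon-hydrogen bond forms, a carbon-carbon bond breaks, a hydrogen-nitrogen bond breaks and a nitrogen-nitrogen single bond becomes a double bond. Of a structure only the changing bonds, and which of them have an atom in common, decide on membership; 10 non-hydrogen atoms is the largest member's size.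

Start with the one reactant, `C[CH:1](C)[CH2:9][N:6]([NH2:4])C#N`. N6 is a nitrogen with three neighbours: the cyano group, the amino nitrogen N4 and the methylene carbon C9. N4 bears two hydrogens, one of them H4. C9 is bonded to C1, and C1 bears two methyl groups and one hydrogen. The hydrogen H4 starts on N4 and ends on C1. Two molecules come out of the step. One is propane, `C[CH2:1]C`, whose central carbon C1 bears the former H4 where C9 stood. The other is `[H]/[N:4]=[N+:6](/[CH2-:9])C#N`, and what is new in it is a double bond between N4 and N6, with one hydrogen on N4, a formal positive charge on N6 and a formal negative charge on the methylene end C9.

The geometries come from B3LYP-D3(BJ)/def2-SVP; the barriers, electronic energies in the gas phase, count from the minimum at the reactant end of the path. This step's barrier is 85.0 kcal/mol at B3LYP-D3(BJ)/def2-SVP and 92.6 kcal/mol at ωB97M-V/def2-TZVP: it moves by +7.6 kcal/mol. Of its class 57 steps are computed alike: for them that move has a median of +7.3 kcal/mol, and eight of ten lie between +5.9 kcal/mol and +8.8 kcal/mol: this step lies inside that span. In eight of ten or more of these steps the class's median, added to the barrier at B3LYP-D3(BJ)/def2-SVP, gave the barrier at ωB97M-V/def2-TZVP to within 1.5 kcal/mol: on a next step of the class computed alike allow for that much. This step's own two misses: 7.6 kcal/mol with nothing added, 0.3 kcal/mol with the median added (92.3 kcal/mol against 92.6 kcal/mol); the second is within the allowance. This step belongs to the 57 steps counted.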